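`CO[C:3]1=[N:8][C@H:9](C2OCCO2)[CH2:2]1>>CO[C:3](/[N:8]=[CH:9]/C1OCCO1)=[CH2:2]`

`CCC(=O)[C@@H:9]1[CH2:2][C:3](OC)=[N:8]1>>CCC(=O)/[CH:9]=[N:8]/[C:3](OC)=[CH2:2]`

As drawn, from left to right, either reaction is a four-electron ring opening of a 1-azetine.

The single change between the two structures is the group on C9: a 1,3-dioxolan-2-yl group in the 1,3-dioxolan-2-yl member and a propanoyl group in the propanoyl member. Each reactant contains a four-membered ring of three carbons and one nitrogen, with one carbon-nitrogen double bond in the ring and a methoxy group on the carbon of that double bond. Around the ring stand the methylene carbon C2, the methoxy-bearing carbon C3, the nitrogen N8 and C9, which also carries one hydrogen. In both members C2-C9 breaks and the ring opens; no new sigma bond forms. C2-C3 rises to a double bond, N8-C9 rises to a double bond, and C3-N8 drops to a single bond. The changed group sits directly on C9, an atom of the bond that breaks, and stands outside the ring. In the 1,3-dioxolan-2-yl member, C9 is attached to the dioxolane carbon between the two oxygens; in the propanoyl member, C9 is attached to the carbonyl carbon, which also bears an ethyl group. Each product is an open chain running C2, C3, N8, C9, with C2 as a terminal methylene carbon and the methoxy group still on C3.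

Each structure is optimised at B3LYP-D3(BJ)/def2-SVP, and the harmonic frequencies are computed on it at the same level; at 1.0 kcal/mol or less a gap counts as too close to call; the two barriers have the same kind of zero: the reactant at its lowest located minimum; the barriers are given at B3LYP-D3(BJ)/def2-SVP, in the gas phase, all of them; for the free energies every molecule counts as an ideal gas at 1 atm and 298.15 K.

In electronic energy the calculation gives 38.1 kcal/mol for the 1,3-dioxolan-2-yl member and 34.1 kcal/mol for the propanoyl member: the propanoyl member has the lower barrier, by 4.0 kcal/mol.

In free energy the barrier is 35.6 kcal/mol for the 1,3-dioxolan-2-yl member and 32.4 kcal/mol for the propanoyl member: the two lie 3.2 kcal/mol apart, and the propanoyl member has the lower barrier.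

Going from electronic energy to free energy, the barrier of the 1,3-dioxolan-2-yl member moves by -2.5 kcal/mol, that of the propanoyl member by -1.7 kcal/mol; taken as the propanoyl member's barrier less the 1,3-dioxolan-2-yl member's, the gap is -4.0 kcal/mol in electronic energy and -3.2 kcal/mol in free energy, a move of 0.8 kcal/mol.

With 399 pairs of 336 reactions of this class counted, the median size of a barrier's move is 1.6 kcal/mol, that of a gap's move 0.3 kcal/mol; 0.7 kcal/mol or less is the move of eight gaps in ten; among the 266 pairs with a called gap in electronic energy the order is the same in free energy for 251, the other way round for none and too close to call for 15; this pair is one of those counted.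

For a further pair of this class, the estimate of the gap in free energy is the gap in electronic energy, to within 0.7 kcal/mol in eight cases of ten; the barriers themselves move at least twice as far: 1.6 kcal/mol in the median against 0.3 kcal/mol; these numbers leave aside how near the harmonic treatment comes to the truth.

Here the gap moves by 0.8 kcal/mol, which is beyond the allowance of 0.7 kcal/mol; the order of the two holds, with the propanoyl member the lower in electronic energy as in free energy.

How often such an estimate holds was counted on some computed cases of the class; for further cases it may hold less often.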